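`CCOC(=O)[C:4]#[N+:1][O-:3].C1[CH:6]=[CH:7]1`

I start with the ring in which the bonds change. At the saddle point the reacting atoms form a ring of five: C4, N1, O3, C7, C6. Three of them come from `CCOC(=O)[C:4]#[N+:1][O-:3]`, where C4 carries the ester group and O3 carries the formal negative charge. Two of them come from `C1[CH:6]=[CH:7]1`, the two alkene carbons of a three-membered ring.

Now I walk round the ring. C4-C6 forms. O3-C7 forms. C4-N1 drops to a double bond. C6-C7 drops to a single bond. I write down what remains: `CCOC(=O)[C:4]1=[N:1][O:3][C@H:7]2C[C@@H:6]12`. The small carbon ring is still there, and a new ring shares the C6-C7 edge with it.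

The whole step is `CCOC(=O)[C:4]#[N+:1][O-:3].C1[CH:6]=[CH:7]1>>CCOC(=O)[C:4]1=[N:1][O:3][C@H:7]2C[C@@H:6]12`. All structures, the saddle point and the minima on both sides, were optimised at B3LYP-D3(BJ)/def2-SVP. Every other level is a single point on those structures.

What is open? How high is the barrier at the level of the optimisation? What do the other levels make of it? By how much does each one differ?

I need a convention before I go on: energies are given in electronic energy at B3LYP-D3(BJ)/def2-SVP in the gas phase, unless something else is named, and a barrier is counted from the separated molecules.

I begin with the level of the optimisation, where the calculation finds a barrier of 3.7 kcal/mol in electronic energy above the separated molecules at B3LYP-D3(BJ)/def2-SVP in the gas phase.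

Next I take the other levels one name after another. I get a barrier of 8.1 kcal/mol in electronic energy above the separated molecules at B3LYP/6-31G(d)//B3LYP-D3(BJ)/def2-SVP in the gas phase. Then comes a barrier of 10.3 kcal/mol in electronic energy above the separated molecules at M06-2X/def2-TZVP//B3LYP-D3(BJ)/def2-SVP in the gas phase. Computed on the same structures is a barrier of 7.2 kcal/mol in electronic energy above the separated molecules at ωB97X-D/def2-SVP//B3LYP-D3(BJ)/def2-SVP in the gas phase. I note a barrier of 9.8 kcal/mol in electronic energy above the separated molecules at ωB97X-D/def2-TZVP//B3LYP-D3(BJ)/def2-SVP in the gas phase. I also note a barrier of 8.5 kcal/mol in electronic energy above the separated molecules at ωB97X-D/6-311+G(d,p)//B3LYP-D3(BJ)/def2-SVP in the gas phase.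

Now the reaction energy, kept apart. The optimised structures yield a reaction energy of -71.6 kcal/mol in electronic energy between the separate, relaxed molecules of the two sides at B3LYP-D3(BJ)/def2-SVP in the gas phase. Beside it I put a reaction energy of -75.0 kcal/mol in electronic energy between the separate, relaxed molecules of the two sides at M06-2X/def2-TZVP//B3LYP-D3(BJ)/def2-SVP in the gas phase.

Now the shifts, in the same order of levels. Set against B3LYP-D3(BJ)/def2-SVP, B3LYP/6-31G(d)//B3LYP-D3(BJ)/def2-SVP raises the barrier, counted from the separated molecules, by 4.4 kcal/mol, both in electronic energy in the gas phase. Set against B3LYP-D3(BJ)/def2-SVP, M06-2X/def2-TZVP//B3LYP-D3(BJ)/def2-SVP raises the barrier, counted from the separated molecules, by 6.6 kcal/mol, both in electronic energy in the gas phase. Set against B3LYP-D3(BJ)/def2-SVP, ωB97X-D/def2-SVP//B3LYP-D3(BJ)/def2-SVP raises the barrier, counted from the separated molecules, by 3.5 kcal/mol, both in electronic energy in the gas phase. Set against B3LYP-D3(BJ)/def2-SVP, ωB97X-D/def2-TZVP//B3LYP-D3(BJ)/def2-SVP raises the barrier, counted from the separated molecules, by 6.2 kcal/mol, both in electronic energy in the gas phase. Set against B3LYP-D3(BJ)/def2-SVP, ωB97X-D/6-311+G(d,p)//B3LYP-D3(BJ)/def2-SVP raises the barrier, counted from the separated molecules, by 4.9 kcal/mol, both in electronic energy in the gas phase.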